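`COC(=O)[C@@]1(CO)C[C@@H:7]2[C:4](=O)[O:3][C@H:5]1[CH:6]=[CH:9]2`

Start with the reactant and put your finger on C7 and C5, the two bridgehead carbons. C7 carries a hydrogen and is bonded to C4, to C9 and to a ring methylene. C5 carries a hydrogen and is bonded to O3, to C6 and to the ring carbon that bears both a methyl ester group and a hydroxymethyl group. What spans the two bridgeheads? A two-atom bridge: C4, a carbonyl carbon, joined to O3. On the other side runs the double bond C9-C6. Here is the change as drawn: `COC(=O)[C@@]1(CO)C[C@@H:7]2[C:4](=O)[O:3][C@H:5]1[CH:6]=[CH:9]2>>O=[C:4]=[O:3].COC(=O)[C@@]1(CO)C[CH:7]=[CH:9][CH:6]=[CH:5]1`. As drawn, from left to right, this step is a retro-Diels-Alder loss of carbon dioxide from the bicyclic adduct of a 2-pyrone and an alkene.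

Now read the bonds off the two sides. C7-C4 breaks and C5-O3 breaks, and carbon dioxide leaves. O3-C4 rises to a double bond. C7-C9 and C6-C5 rise to double bonds, while C9-C6 drops to a single bond, and the ring left behind has two double bonds.

How high is the saddle point on the way there? And is that one number, or several? Let us fix the convention: unless something else is named, an energy here is an electronic energy at ωB97M-V/def2-TZVP on geometries from B3LYP-D3(BJ)/def2-SVP in the gas phase, and a barrier is counted from the reactant at its lowest located minimum. For this step the calculation finds a barrier in electronic energy above the reactant at its lowest located minimum at ωB97M-V/def2-TZVP//B3LYP-D3(BJ)/def2-SVP in the gas phase that comes to 39.2 kcal/mol.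

Is that the barrier? It is one correct answer, and the same saddle point can be quoted in other kinds of energy. Zero-point energy is the vibrational energy that a molecule keeps even in its lowest vibrational state. With that term included, the saddle point carries a barrier in electronic energy with zero-point energy above the reactant at its lowest located minimum at ωB97M-V/def2-TZVP//B3LYP-D3(BJ)/def2-SVP in the gas phase that comes to 36.9 kcal/mol. Which way does the shift go? Taken on its own, going from electronic energy to electronic energy with zero-point energy at B3LYP-D3(BJ)/def2-SVP in the gas phase lowers the barrier, counted from the reactant at its lowest located minimum, by 2.3 kcal/mol.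

The next kind is enthalpy. Here you quote a barrier in enthalpy above the reactant at its lowest located minimum at ωB97M-V/def2-TZVP//B3LYP-D3(BJ)/def2-SVP in the gas phase that comes to 37.1 kcal/mol. And free energy? Same saddle point, and now the calculation offers a barrier in free energy (harmonic, 1 atm) above the reactant at its lowest located minimum at ωB97M-V/def2-TZVP//B3LYP-D3(BJ)/def2-SVP in the gas phase that comes to 36.5 kcal/mol.

What about the low modes? Treated in the other way, they give a barrier in free energy (low modes after Grimme, 1 atm) above the reactant at its lowest located minimum at ωB97M-V/def2-TZVP//B3LYP-D3(BJ)/def2-SVP in the gas phase that comes to 36.6 kcal/mol. And the standard state? Switch it and you read a barrier in free energy (harmonic, 1 M) above the reactant at its lowest located minimum at ωB97M-V/def2-TZVP//B3LYP-D3(BJ)/def2-SVP in the gas phase that comes to 36.5 kcal/mol, and beside it a barrier in free energy (low modes after Grimme, 1 M) above the reactant at its lowest located minimum at ωB97M-V/def2-TZVP//B3LYP-D3(BJ)/def2-SVP in the gas phase that comes to 36.6 kcal/mol.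

Where does the step lead? Look at the two ends of the path. The step has a reaction energy in electronic energy between the minima at the two ends of the path at ωB97M-V/def2-TZVP//B3LYP-D3(BJ)/def2-SVP in the gas phase that comes to -5.5 kcal/mol. The path shows a reaction energy in electronic energy between the minima at the two ends of the path at B3LYP-D3(BJ)/def2-SVP in the gas phase that comes to -8.4 kcal/mol.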